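The trimethylsilyl member: `C[Si](C)(C)[C:1]1=[C:4](Cl)[CH2:5][O:2][C:3](=O)[CH2:9]1>>C[Si](C)(C)[C:1]([C:4](Cl)=[CH2:5])=[CH2:9].O=[C:3]=[O:2]`. The 4-(methoxycarbonyl)phenyl member: `COC(=O)c1ccc([C:1]2=[C:4](Cl)[CH2:5][O:2][C:3](=O)[CH2:9]2)cc1>>COC(=O)c1ccc([C:1]([C:4](Cl)=[CH2:5])=[CH2:9])cc1.O=[C:3]=[O:2]`.

As drawn, from left to right, either reaction is a retro-hetero-Diels-Alder loss of carbon dioxide from a 3,6-dihydro-2-pyranone to a diene.

The single change between the two structures is the group on C1: the trimethylsilyl member carries a silicon atom with three methyl groups there, and the 4-(methoxycarbonyl)phenyl member carries a benzene ring bound through one ring carbon, with a methyl ester on the ring carbon opposite. The rest of the drawing is identical. Each reactant is a six-membered lactone, ring order C1, C4, C5, O2, C3, C9, with a double bond between C1 and C4, a chlorine on C4, and methylene groups at C5 and C9. C3 is the carbonyl carbon and O2 the ring oxygen.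

In both members two bonds break, C9-C3 and C5-O2, and no bond forms between atoms that were apart. C9-C1 rises to a double bond, C4-C5 rises to a double bond, O2-C3 rises to a double bond, and C1-C4 drops to a single bond. C1 neither gains nor loses a neighbour: it stays bonded to C9, C4 and the varied group. So the group sits on a ring atom next to C9, which loses its bond to C3. The chain C5, C4, C1, C9 leaves as the diene, still bearing the chlorine and the varied group. C3 leaves with O2 and the carbonyl oxygen as carbon dioxide.

A gap is called only where it is larger than 1.0 kcal/mol; the barriers are given in electronic energy, in the gas phase; either member's barrier starts from the reactant at its lowest located minimum; each structure is the one optimised at B3LYP-D3(BJ)/def2-SVP, whatever the level of its energy.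

The trimethylsilyl member comes to a barrier of 43.2 kcal/mol at B3LYP/def2-SVP, the 4-(methoxycarbonyl)phenyl member to one of 41.3 kcal/mol; the 4-(methoxycarbonyl)phenyl member's is the lower by 1.9 kcal/mol.

At B3LYP-D3(BJ)/def2-SVP the barrier is 41.3 kcal/mol for the trimethylsilyl member and 39.7 kcal/mol for the 4-(methoxycarbonyl)phenyl member; the gap is 1.6 kcal/mol, and the lower barrier is the 4-(methoxycarbonyl)phenyl member's.

The change from B3LYP/def2-SVP to B3LYP-D3(BJ)/def2-SVP moves the trimethylsilyl member's barrier by -1.9 kcal/mol and the 4-(methoxycarbonyl)phenyl member's by -1.6 kcal/mol; the 4-(methoxycarbonyl)phenyl member's barrier less the trimethylsilyl member's makes a gap of -1.9 kcal/mol before the change and of -1.6 kcal/mol after, a move of 0.3 kcal/mol.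

Among 387 counted pairs that 306 reactions of the class form, a single barrier moves by a median of 0.9 kcal/mol, the gap of a pair by a median of 0.4 kcal/mol, signs left aside; eight of ten gaps stay within 1.0 kcal/mol; the order that is called at B3LYP/def2-SVP, in 253 pairs, stands at B3LYP-D3(BJ)/def2-SVP in 236, is turned round in none and is too close to call in 17; the count takes in this pair too.

As for a further pair of this class, the gap at B3LYP/def2-SVP carries over to B3LYP-D3(BJ)/def2-SVP as it is, within 1.0 kcal/mol in eight cases of ten; a single barrier is another matter: its median move, 0.9 kcal/mol, is at least twice the gap's, 0.4 kcal/mol; the 1.0 kcal/mol comes from the spread of the gaps' moves and says nothing of the error of either level.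

Here the gap moves by 0.3 kcal/mol, which is within the allowance of 1.0 kcal/mol; the 4-(methoxycarbonyl)phenyl member has the lower barrier at B3LYP/def2-SVP and at B3LYP-D3(BJ)/def2-SVP alike: the order holds.

How often such an estimate holds was counted on some computed cases of the class; for further cases it may hold less often.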